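Student: Here is the reaction I was given, `C[C:7](/[CH:9]=[CH:5]/c1cccc(C#N)c1)=[N+:2]=[N-:8]>>C[C:7]1=[CH:9][C@@H:5](c2cccc(C#N)c2)[N:8]=[N:2]1`. What has to happen for the open chain to close into a ring, and what does the climb look like?

Tutor: Begin with the bonds that have to be made and broken, and read them off the labels. One bond is drawn as new: C5-N8 forms. No bond is drawn as breaking outright. On the left, N8 is the terminal nitrogen of the diazo group, joined only to N2, and N2 stands on C7. C7 also carries the methyl group and is joined to C9. C9 is doubly bonded to C5, which bears the aryl ring with its cyano group. On the right, the double bonds stand elsewhere: C9-C7 rises to a double bond, and C5-C9 and N2-C7 drop to single bonds. The formal charges on N2 and N8 in the reactant are absent from the product, and C5 is drawn there as a stereocentre. The product as drawn holds a five-membered ring.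

The step drawn here, read from left to right, is a 1,5-electrocyclisation of a vinyldiazo compound to a 3H-pyrazole.

Two conventions come in here, ahead of any numbers. For the energies, the level is B3LYP-D3(BJ)/def2-SVP in the gas phase, the energies are given in electronic energy and a barrier is counted from the minimum at the reactant end of the path, unless something else is named. For the bonds, the bond orders are of Wiberg's kind, in the IAO basis. Along the path the bonds change in one stage.

Now three things are open: where the transition state lies, how high it stands, and how far the bond change has come there. Take them in turn, and then walk on along the path.

Where does the transition state lie? The transition state lies at 37% of the stretch of the path in which the bonds change. The bond to look at is C5-N8. At 37% of the stretch of the path in which the bonds change, the electronic energy at B3LYP-D3(BJ)/def2-SVP in the gas phase is 22.3 kcal/mol above the minimum at the reactant end of the path, with C5-N8 at 2.27 Å (bond order 0.38).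

How high is the barrier? The calculation finds a barrier of 22.3 kcal/mol above the minimum at the reactant end of the path, in electronic energy at B3LYP-D3(BJ)/def2-SVP in the gas phase. Beside it stands a barrier of 22.6 kcal/mol above the minimum at the reactant end of the path, in electronic energy at ωB97M-V/def2-TZVP//B3LYP-D3(BJ)/def2-SVP in the gas phase.

How far has the bond change come at the transition state? Judged by how far the bond change has come at the transition state, 34% (under 40% early, over 60% late), the transition state is early; the per cent of the stretch says where it lies on the way, which is another measure.

By which point has C5-N8 made half of its change? C5-N8 has made half of its change by 50% of the stretch of the path in which the bonds change.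

Keep watching C5-N8 as you walk on along the path. At 76% of the stretch of the path in which the bonds change, the electronic energy at B3LYP-D3(BJ)/def2-SVP in the gas phase is 14.6 kcal/mol above the minimum at the reactant end of the path, with C5-N8 at 1.82 Å (bond order 0.76). At 76% of that stretch the path is not yet at its end: the energy there lies 16.6 kcal/mol above the minimum at the product end of the path. The step as a whole has a -2.0 kcal/mol reaction energy between the minima at the two ends of the path, in electronic energy at B3LYP-D3(BJ)/def2-SVP in the gas phase. This step's reaction energy is better taken from ωB97M-V/def2-TZVP, which on the same geometries gives -12.4 kcal/mol.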